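`N1C(=O)COc2c[cH:2][c:6]([N:9]3[C@@H:8]([CH2:4][O:7][C@@H:3]([CH2:10]3)[CH3:5])[c:1]3c(cccc3)F)cc21`

I begin with what stays the same. The fused ring system stays on N9, the fluorophenyl ring stays on C8, and the methyl C5 stays on C3. Both stereocentres keep their sense. Here is the molecule: `N1C(=O)COc2c[cH:2][c:6]([N:9]3[C@@H:8]([CH2:4][O:7][C@@H:3]([CH2:10]3)[CH3:5])[c:1]3c(cccc3)F)cc21`

I read the moving part as the ring C3-C10-N9-C8-C4-O7, closed by the bond O7-C3. No bond forms or breaks: this is a morpholine ring leaving its chair. I place the groups next. The chair is the one in which C5 on C3 is axial, C6 on N9 is equatorial and C1 on C8 is equatorial. Whether this chair is the lower of the two was not computed. A chair lies at the start and a twist-boat at the end. OrbMol v2 (a neural network potential) gave both energies and geometries.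

The forecaster began from the view that the starting chair was already strained, and that the twist-boat should therefore cost less than in a plain morpholine. The axial methyl C5 sat against the axial hydrogen on C4 and the axial face of N9, which looked like a real though softened penalty. More weight went on N9, partly flattened toward the fused aryl ring, which put the two equatorial aryl groups side by side on adjacent atoms in a crowded contact. Twisting the ring seemed able to open the torsion about N9-C8 and swing C5 outward, relieving both penalties, while the fluorophenyl ring turned its fluorine away. The barrier, though, was judged to be set by forcing the torsions about C8-C4 and C3-O7 through near eclipsing, with relief arriving only late as the substituents passed each other. The forecaster therefore expected a barrier only modestly below that of the parent ring, and an end form clearly above the start, though by less than in the parent.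

Now I turn to the calculation. Barriers start from the starting minimum, as gas-phase electronic energy, save where noted. The step has a 10.0 kcal/mol barrier in electronic energy. One initial conformer underlies the barrier. I check the first call. For the barrier in electronic energy the forecast stood at 8.5 kcal/mol, 1.5 kcal/mol too low. The same crossing carries a barrier of 9.8 kcal/mol in free energy at 298 K, low modes after Grimme. I look at N9 next. At the saddle point the total of the bond angles around N9 comes to 336°; it is about 340° in the chair and about 350° in the twist-boat. The departure from flat about N9-C6 measures about 80° at the saddle. Then I read the end of the step. Counted from the start, the final form is 3.3 kcal/mol higher in electronic energy. In free energy at 298 K, end minus start is 3.4 kcal/mol. I check the second call. The forecast of 4.5 kcal/mol for end minus start in electronic energy lay 1.2 kcal/mol too high. The potential aims to copy ωB97M-V with def2-TZVPD. I also note a barrier of 6.7 kcal/mol in electronic energy for the way back. The opposite chair lies beyond this step and was left out.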